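`CC(C)(C)O[C@H:8]1[CH:6]=[CH:9][CH2:4]1>>CC(C)(C)O/[CH:8]=[CH:6]/[CH:9]=[CH2:4]`

`CC(=O)c1ccc([C@H:8]2[CH:6]=[CH:9][CH2:4]2)cc1>>CC(=O)c1ccc(/[CH:8]=[CH:6]/[CH:9]=[CH2:4])cc1`

Each of the two reactions drawn here, read from left to right, is an electrocyclic ring opening of a cyclobutene.

What stays the same is the ring. The tert-butoxy member and the 4-acetylphenyl member are both built on a cyclobutene, a four-membered carbon ring with one double bond. Carbons C6 and C9 carry that double bond, C4 is the ring's methylene carbon, and C8 is the ring carbon bearing one hydrogen and the substituent. The ring chemistry reads alike in both reactions. The C8-C4 single bond breaks, and the ring opens there. No bond forms between atoms that were apart. C8-C6 rises to a double bond, C9-C4 rises to a double bond, and C6-C9 drops to a single bond. The one group that changes sits on C8, an atom of the bond that breaks. In the tert-butoxy member, C8 carries an oxygen, and that oxygen carries a tert-butyl group. In the 4-acetylphenyl member, C8 carries a benzene ring directly, with an acetyl group at the ring position opposite C8. The products are open-chain dienes: four carbons in a row, C8, C6, C9 and C4, with C4 as the terminal methylene, the group still on C8, and the C8-C6 double bond drawn trans.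

At 1.0 kcal/mol or less a gap counts as too close to call; the level B3LYP-D3(BJ)/def2-SVP and the gas phase apply to every barrier here; the geometries come from B3LYP-D3(BJ)/def2-SVP for both kinds of energy, the harmonic frequencies from the same level; both members' barriers are counted from the reactant at its lowest located minimum; 298.15 K and 1 atm, ideal gas, are the conditions of the free energies.

The tert-butoxy member comes to a barrier of 23.4 kcal/mol in electronic energy, the 4-acetylphenyl member to one of 27.5 kcal/mol; the gap is 4.1 kcal/mol, and the lower barrier is the tert-butoxy member's.

The barriers in free energy are 21.6 kcal/mol for the tert-butoxy member and 26.0 kcal/mol for the 4-acetylphenyl member: the two lie 4.4 kcal/mol apart, and the tert-butoxy member has the lower barrier.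

Between electronic energy and free energy the two barriers move by -1.8 kcal/mol (the tert-butoxy member) and -1.5 kcal/mol (the 4-acetylphenyl member); the 4-acetylphenyl member's barrier less the tert-butoxy member's makes a gap of +4.1 kcal/mol before the change and of +4.4 kcal/mol after, a move of 0.3 kcal/mol.

For the 177 pairs counted in this class, which 120 reactions make up, a gap moves by 0.4 kcal/mol in the median where a barrier moves by 1.7 kcal/mol (sizes alone), and by 0.7 kcal/mol or less in eight pairs of ten; counted over the 110 pairs whose gap is called in electronic energy: the same order in free energy in 100, the other order in none, too close to call in 10; this pair is one of those counted.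

When a further pair of the class is taken up, the gap in electronic energy stands for the gap in free energy, give or take 0.7 kcal/mol in eight cases of ten; a single barrier is another matter: its median move, 1.7 kcal/mol, is at least twice the gap's, 0.4 kcal/mol; how true the harmonic treatment is lies outside these numbers.

Here the gap moves by 0.3 kcal/mol, which is within the allowance of 0.7 kcal/mol; and the order stands: the lower barrier is the tert-butoxy member's in electronic energy and in free energy.

How often such an estimate holds was counted on some computed cases of the class; for further cases it may hold less often.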